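`C[Si](C)(C)C[C@H:4]1[CH:2]=[N:9][CH2:6]1`

How much energy does it take to break the C4-C6 bond of this ring?

The step as drawn is `C[Si](C)(C)C[C@H:4]1[CH:2]=[N:9][CH2:6]1>>C[Si](C)(C)C/[CH:4]=[CH:2]/[N:9]=[CH2:6]`.

As drawn, from left to right, this step is a four-electron ring opening of a 1-azetine.

Which bonds have to change? The reactant holds a four-membered ring. C2 and N9 share the double bond of that ring, and C6 is a ring methylene. C4 bears the trimethylsilylmethyl group, which places silicon one carbon away from the ring. Reading across the arrow, C4-C6 breaks. C4-C2 rises to a double bond, N9-C6 rises to a double bond, and C2-N9 drops to a single bond. The ring is gone in the product, which is an open chain.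

Does anything stand between the two ends, an intermediate perhaps, while these four bonds change? The path runs in one stage.

How long is the breaking bond at the saddle point? The optimised reactant has C4-C6 measuring 1.57 Å at the reactant end of the path, and the calculation stretches this to C4-C6 measuring 2.10 Å at the transition state.

How far has that bond travelled in electronic terms? Bond orders are Wiberg bond orders in the IAO basis and charges are IAO charges, at B3LYP-D3(BJ)/def2-SVP. C4-C6 has made 42% of its change in bond order at the transition state, with a C4-C6 bond order of 0.60.

What do the remaining three bonds of the ring show at that same point? The saddle point carries a C4-C2 bond order of 1.28, an N9-C6 bond order of 1.32 and a C2-N9 bond order of 1.62.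

Where does this structure lie between reactant and product? This is a central transition state.

C4 carries the substituent, and C6 carries two hydrogens. Does charge gather on either end as the bond stretches? The reactant has C4 with a charge of -0.13 e at the reactant end of the path, alongside C6 with a charge of -0.13 e. At the saddle point the calculation has C4 with a charge of -0.16 e at the transition state, alongside C6 with a charge of -0.14 e.

Now the question from the start: how high is the climb? Barriers are counted from the minimum at the reactant end of the path; unless something else is named they are given in electronic energy, in the gas phase, at ωB97M-V/def2-TZVP//B3LYP-D3(BJ)/def2-SVP. For this ring opening the calculation gives a barrier of 33.2 kcal/mol in electronic energy above the minimum at the reactant end of the path at ωB97M-V/def2-TZVP//B3LYP-D3(BJ)/def2-SVP in the gas phase.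

Where does the step end? The open-chain product `C=N/C=C/C[Si](C)(C)C` comes with a -4.1 kcal/mol reaction energy in electronic energy between the minima at the two ends of the path at ωB97M-V/def2-TZVP//B3LYP-D3(BJ)/def2-SVP in the gas phase.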